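In `Br[C:5]#[N+:7][O-:1].C/[CH:6]=[CH:4]\c1cc(F)cc(F)c1>>C[C@H:6]1[C:5](Br)=[N:7][O:1][C@H:4]1c1cc(F)cc(F)c1` two bonds have to be made, C5-C6 and O1-C4. C6-C4 drops to a single bond. C5-N7 is drawn triple on the left and double on the right. The methyl group stays on C6, the bromine on C5 and the difluorophenyl ring on C4. The ring of the product has five atoms: O1, N7, C5, C6 and C4.

The step drawn here, read from left to right, is a 1,3-dipolar cycloaddition of a nitrile oxide to an alkene.

One saddle point lies between these two ends, and its height can be quoted in several ways. How high is it, and what does each way of counting make of it?

Start with the bare height. Here the level is ωB97M-V/def2-TZVP//B3LYP-D3(BJ)/def2-SVP in the gas phase, energies are told in electronic energy and a barrier is measured from the separated molecules, save where something else is named. On this footing the calculation finds a barrier that comes to 11.8 kcal/mol above the separated molecules, in electronic energy at ωB97M-V/def2-TZVP//B3LYP-D3(BJ)/def2-SVP in the gas phase.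

What becomes of that figure once zero-point energy is counted? The saddle point then stands at a barrier that comes to 12.2 kcal/mol above the separated molecules, in electronic energy with zero-point energy at ωB97M-V/def2-TZVP//B3LYP-D3(BJ)/def2-SVP in the gas phase.

What about the enthalpy? The enthalpy of activation is the difference in enthalpy between the transition state and the starting molecules, with vibrational and thermal terms and the pressure-volume term included. For this step the calculation has a barrier that comes to 11.7 kcal/mol above the separated molecules, in enthalpy at ωB97M-V/def2-TZVP//B3LYP-D3(BJ)/def2-SVP in the gas phase.

Where does free energy put the saddle point? The harmonic treatment brings a barrier that comes to 23.9 kcal/mol above the separated molecules, in free energy (harmonic, 1 atm) at ωB97M-V/def2-TZVP//B3LYP-D3(BJ)/def2-SVP in the gas phase.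

How much hangs on the treatment of the low modes? With that treatment changed, the step has a barrier that comes to 24.6 kcal/mol above the separated molecules, in free energy (low modes after Grimme, 1 atm) at ωB97M-V/def2-TZVP//B3LYP-D3(BJ)/def2-SVP in the gas phase.

And the standard state? In the harmonic treatment, the change of standard state brings a barrier that comes to 22.0 kcal/mol above the separated molecules, in free energy (harmonic, 1 M) at ωB97M-V/def2-TZVP//B3LYP-D3(BJ)/def2-SVP in the gas phase. With the low modes treated as before, the step has a barrier that comes to 22.7 kcal/mol above the separated molecules, in free energy (low modes after Grimme, 1 M) at ωB97M-V/def2-TZVP//B3LYP-D3(BJ)/def2-SVP in the gas phase.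

What happens when the energy method is exchanged and the structures stay as they are? With the saddle point and the minima on both sides kept as optimised at B3LYP-D3(BJ)/def2-SVP, the barrier in electronic energy above the separated molecules in the gas phase comes to 6.0 kcal/mol at B3LYP-D3(BJ)/def2-SVP, 11.3 kcal/mol at B3LYP/6-31G(d), 13.4 kcal/mol at ωB97X-D/def2-TZVP and 11.8 kcal/mol at ωB97M-V/def2-TZVP.

How far does each of two of these alternatives stand from the method of the geometries? In electronic energy in the gas phase, the change from B3LYP-D3(BJ)/def2-SVP to B3LYP/6-31G(d)//B3LYP-D3(BJ)/def2-SVP raises the barrier, counted from the separated molecules, by 5.3 kcal/mol. In electronic energy in the gas phase, the change from B3LYP-D3(BJ)/def2-SVP to ωB97X-D/def2-TZVP//B3LYP-D3(BJ)/def2-SVP raises the barrier, counted from the separated molecules, by 7.4 kcal/mol.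

Does a continuum medium move the saddle point? For acetonitrile, the barrier, counted from the separated molecules, moves by 0.3 kcal/mol on the way from the gas phase into the SMD (solvation model based on density) continuum model of acetonitrile, at B3LYP-D3(BJ)/def2-SVP, in electronic energy: the two values count as about the same. Toluene comes in two models. The barrier, counted from the separated molecules, moves by 0.6 kcal/mol on the way from the gas phase into a conductor-like polarizable continuum model of toluene, at B3LYP-D3(BJ)/def2-SVP, in electronic energy: the two values count as about the same. The barrier, counted from the separated molecules, moves by 0.9 kcal/mol on the way from the gas phase into the SMD (solvation model based on density) continuum model of toluene, at B3LYP-D3(BJ)/def2-SVP, in electronic energy: the two values count as about the same.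

Where does the step lead?

The step has a -52.1 kcal/mol reaction energy between the minima at the two ends of the path, in electronic energy at ωB97M-V/def2-TZVP//B3LYP-D3(BJ)/def2-SVP in the gas phase.

The path shows a -42.4 kcal/mol reaction energy between the minima at the two ends of the path, in electronic energy at B3LYP-D3(BJ)/def2-SVP in the gas phase.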